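`[CH2:8]=[N+:3]=[N-:5].FC(F)[C:7]#[CH:9]>>FC(F)[C:7]1=[CH:9][CH2:8][N:3]=[N:5]1`

`C[Si](C)(C)[CH:8]=[N+:3]=[N-:5].FC(F)[C:7]#[CH:9]>>C[Si](C)(C)[C@@H:8]1[N:3]=[N:5][C:7](C(F)F)=[CH:9]1`

Each of the two reactions drawn here, read from left to right, is a 1,3-dipolar cycloaddition of a diazo compound to an alkyne.

The single change between the two structures lies on C8, an atom that gains a bond in the reaction: the hydrogen member has a hydrogen there, and the trimethylsilyl member has a trimethylsilyl group in its place. The hydrogen member starts from diazomethane, the trimethylsilyl member from trimethylsilyldiazomethane. In each, the chain C8-N3-N5 has a formal positive charge on N3 and a formal negative charge on N5, and C8 carries one further hydrogen beside the varied group. The partner is the same in both members: a terminal alkyne whose triple bond joins C7 and C9, with a difluoromethyl group on C7 and a hydrogen on C9. In both reactions two bonds form, C8-C9 and N5-C7, and no bond breaks. C8-N3 drops to a single bond, and C9-C7 is a double bond in the product. Each product is a ring of five atoms, C8, N3, N5, C7 and C9, in which a double bond joins N3 and N5. C8 is the saturated ring carbon: it carries two hydrogens in the hydrogen member's product, and one hydrogen and the trimethylsilyl group in the trimethylsilyl member's product, where it is a stereocentre.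

No lower barrier is named where the two lie within 1.0 kcal/mol; either member's barrier starts from the separated molecules; one set of geometries, from B3LYP-D3(BJ)/def2-SVP, serves both levels; the barriers are told in electronic energy, in the gas phase. At B3LYP/def2-SVP, the hydrogen member has a barrier of 14.1 kcal/mol and the trimethylsilyl member one of 16.5 kcal/mol: the hydrogen member has the lower one, by 2.4 kcal/mol. The hydrogen member's barrier stands at 9.6 kcal/mol and the trimethylsilyl member's at 8.8 kcal/mol at B3LYP-D3(BJ)/def2-SVP; with 0.8 kcal/mol between the two, the barriers are too close to call. The barriers move by -4.5 kcal/mol for the hydrogen member and by -7.7 kcal/mol for the trimethylsilyl member between B3LYP/def2-SVP and B3LYP-D3(BJ)/def2-SVP; the gap between the two, counted as the trimethylsilyl member's barrier less the hydrogen member's, changes from +2.4 kcal/mol to -0.8 kcal/mol, by 3.2 kcal/mol. Among 327 counted pairs that 313 reactions of the class form, barriers move by 6.9 kcal/mol in the median, gaps by 0.7 kcal/mol, each taken without its sign; in eight of ten pairs the gap moves by 1.8 kcal/mol at most; of the 238 pairs whose gap is called at B3LYP/def2-SVP, the order is kept at B3LYP-D3(BJ)/def2-SVP by 184, turned round by 11 and too close to call for 43; the count holds this pair too. Turning to a further pair of the class, the gap at B3LYP/def2-SVP stands for the gap at B3LYP-D3(BJ)/def2-SVP, give or take 1.8 kcal/mol in eight cases of ten; a barrier by itself moves by 6.9 kcal/mol in the median, at least twice as far as a gap (0.7 kcal/mol); what is counted is how the change of level carries through a pair, not the error of either level. Worked on this pair: a move of 3.2 kcal/mol, beyond the 1.8 kcal/mol that eight of ten keep; and the order that is called at B3LYP/def2-SVP cannot be called at B3LYP-D3(BJ)/def2-SVP.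

How often such an estimate holds was counted on some computed cases of the class; for further cases it may hold less often.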